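Whichever path you follow, you start from the same two molecules: the diene `c1ccc([C:9]2=[CH:1]C[CH:6]=[CH:2]2)cc1` and the aldehyde `FC[CH:8]=[O:7]`. The diene is a five-membered ring with a phenyl group on C9, and its two ends are C1 and C6. The aldehyde offers C8 and O7. What differs between the paths? Two things: which end of the diene meets which atom of the aldehyde, and whether the transition state is endo or exo.

In the para pairing, written out as `c1ccc([C:9]2=[CH:1]C[CH:6]=[CH:2]2)cc1.FC[CH:8]=[O:7]>>FC[C@@H:8]1[C@H:6]2C[C@H:1]([C:9](c3ccccc3)=[CH:2]2)[O:7]1`, C6-C8 and C1-O7 form. In the meta pairing, written out as `c1ccc([C:9]2=[CH:1]C[CH:6]=[CH:2]2)cc1.FC[CH:8]=[O:7]>>FC[C@@H:8]1[C@@H:1]2C[C@@H:6]([CH:2]=[C:9]2c2ccccc2)[O:7]1`, C1-C8 and C6-O7 form. Each pairing has an endo and an exo path, and that gives you four rivals. In every one of them, C8-O7 drops to a single bond, C1-C9 and C2-C6 drop to a single bond as well, and C2-C9 rises to a double bond. The reacting atoms form a ring of six atoms on all four paths.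

What do you want to know next? How long are the new bonds at each transition state? How high is each barrier, and do any two paths stand apart?

Take the para pairing. The optimised structures have C6-C8 at 1.98 Å and C1-O7 at 2.06 Å at the transition state of the endo para path, and C6-C8 at 1.98 Å and C1-O7 at 2.09 Å at the transition state of the exo para path. Move to the meta pairing and you find C1-C8 at 1.89 Å and C6-O7 at 2.22 Å at the transition state of the exo meta path, beside C1-C8 at 1.95 Å and C6-O7 at 2.16 Å at the transition state of the endo meta path. Read each pair of lengths with the labels in mind: the new carbon-carbon bond sits on C6 in one pairing and on C1 in the other.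

Now to the energies, and one convention goes with them: unless something else is named, an energy here is an electronic energy at ωB97M-V/def2-TZVP on geometries from B3LYP-D3(BJ)/def2-SVP in the gas phase and a barrier is counted from the separated molecules. The para pairing gives you a barrier of 15.6 kcal/mol in electronic energy above the separated molecules at ωB97M-V/def2-TZVP//B3LYP-D3(BJ)/def2-SVP in the gas phase on the endo para path. Its exo path shows a barrier of 17.5 kcal/mol in electronic energy above the separated molecules at ωB97M-V/def2-TZVP//B3LYP-D3(BJ)/def2-SVP in the gas phase on the exo para path. In the meta pairing, the calculation has a barrier of 14.8 kcal/mol in electronic energy above the separated molecules at ωB97M-V/def2-TZVP//B3LYP-D3(BJ)/def2-SVP in the gas phase on the exo meta path. Its endo path comes to a barrier of 14.1 kcal/mol in electronic energy above the separated molecules at ωB97M-V/def2-TZVP//B3LYP-D3(BJ)/def2-SVP in the gas phase on the endo meta path.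

What about the two meta paths, side by side? The barrier in electronic energy above the separated molecules at ωB97M-V/def2-TZVP//B3LYP-D3(BJ)/def2-SVP in the gas phase of the endo meta path and that of the exo meta path lie 0.7 kcal/mol apart, which counts as about the same. The endo meta path and the exo meta path lie too close to name a winner. And the para paths, set beside the endo meta path? Going from the endo para path to the endo meta path lowers the barrier in electronic energy above the separated molecules at ωB97M-V/def2-TZVP//B3LYP-D3(BJ)/def2-SVP in the gas phase by 1.5 kcal/mol, from 15.6 kcal/mol to 14.1 kcal/mol. Likewise, going from the exo para path to the endo meta path lowers the barrier in electronic energy above the separated molecules at ωB97M-V/def2-TZVP//B3LYP-D3(BJ)/def2-SVP in the gas phase by 3.4 kcal/mol, from 17.5 kcal/mol to 14.1 kcal/mol. What of the exo meta path and the endo para path? The barrier in electronic energy above the separated molecules at ωB97M-V/def2-TZVP//B3LYP-D3(BJ)/def2-SVP in the gas phase on the exo meta path, 14.8 kcal/mol, and that on the endo para path, 15.6 kcal/mol, are about the same.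

Let us go back to the transition states themselves, with one more convention: charges are IAO charges and bond orders are Wiberg bond orders in the IAO basis, at B3LYP-D3(BJ)/def2-SVP. Where does each transition state sit on its path? The transition state is central in all four paths. Inside the meta pairing, which new bond has come further? At the transition state of the exo meta path, C1-C8 is further along than C6-O7, and at the transition state of the endo meta path, C6-O7 is less advanced than C1-C8.

And the oxygen of the aldehyde? In the para pairing you read a charge of -0.47 e on O7 at the transition state of the endo para path, next to a charge of -0.48 e on O7 at the transition state of the exo para path. In the meta pairing you read a charge of -0.51 e on O7 at the transition state of the exo meta path, next to a charge of -0.49 e on O7 at the transition state of the endo meta path.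

Finally, follow the four paths through to their products: what does each reaction energy come to? In rising order of the reaction energy in electronic energy between the separate, relaxed molecules of the two sides at ωB97M-V/def2-TZVP//B3LYP-D3(BJ)/def2-SVP in the gas phase: the endo meta path, -17.6 kcal/mol; the exo meta path, -16.5 kcal/mol, and the endo para path, -16.4 kcal/mol, and the exo para path, -15.7 kcal/mol, about the same.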